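Let us start with what is on the board, the reactant `C[N+:1](C)([O-:3])[CH2:7]/[CH:9]=[CH:2]/c1ccncc1`. N1 carries a formal positive charge, two methyl groups, the negatively charged oxygen O3 and the carbon C7. C7 is joined to C9, and C9 is double-bonded to C2. C2 carries a pyridine ring, held at the carbon opposite the ring nitrogen. Now the product, `[CH2:7]=[CH:9][C@H:2]([O:3][N:1](C)C)c1ccncc1`. Here O3 sits on C2 and stays bonded to N1, which keeps its two methyl groups, while C7 has become the terminal alkene carbon. We can write the changes down directly: C2-O3 forms, C7-N1 breaks, C9-C7 rises to a double bond and C2-C9 drops to a single bond.

What would we say from the drawing alone? The forecaster reasoned that the oxygen is a strong internal nucleophile and that the C7-N1 bond is weak. The forecaster mistakenly thought the pyridine ring should make C2 the more electrophilic end (such a ring instead activates the far carbon, C9) and so ease the cost of the new carbon-oxygen bond. It expected a cost on the other side, from the conjugation lost between alkene and ring. For the energy of the whole step, the forecaster reasoned that trading the charge-separated nitrogen-oxygen unit for a neutral single bond and a strong carbon-oxygen bond should pay well. It expected part of that gain to be given back by a terminal alkene with no conjugation to the ring.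

Now we need energies. What follows is electronic energy at ωB97M-V/def2-TZVP on geometries from B3LYP-D3(BJ)/def2-SVP in the gas phase wherever nothing else is named, with each barrier counted from the reactant at its lowest located minimum. For the climb to the saddle point we get a 20.3 kcal/mol barrier in electronic energy above the reactant at its lowest located minimum at ωB97M-V/def2-TZVP//B3LYP-D3(BJ)/def2-SVP in the gas phase. The blind forecast of 22.0 kcal/mol for the barrier in electronic energy above the reactant at its lowest located minimum at ωB97M-V/def2-TZVP//B3LYP-D3(BJ)/def2-SVP in the gas phase lies 1.7 kcal/mol over the calculated value and counts as a hit. Over the whole step, from one side to the other, the calculation gives a -11.6 kcal/mol reaction energy in electronic energy between the separate, relaxed molecules of the two sides at ωB97M-V/def2-TZVP//B3LYP-D3(BJ)/def2-SVP in the gas phase. The blind forecast of -16.0 kcal/mol for the reaction energy in electronic energy between the separate, relaxed molecules of the two sides at ωB97M-V/def2-TZVP//B3LYP-D3(BJ)/def2-SVP in the gas phase lies 4.4 kcal/mol under the calculated value.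

Where does the count start? We have a second zero to try on the board, and it gives a 20.3 kcal/mol barrier in electronic energy above the minimum at the reactant end of the path at ωB97M-V/def2-TZVP//B3LYP-D3(BJ)/def2-SVP in the gas phase.

Now the same geometries at other levels: the barrier in electronic energy above the reactant at its lowest located minimum in the gas phase, always with the saddle point and the minima on both sides as optimised at B3LYP-D3(BJ)/def2-SVP, comes to 9.0 kcal/mol at B3LYP-D3(BJ)/def2-SVP, 22.0 kcal/mol at M06-2X/def2-TZVP, 18.7 kcal/mol at ωB97X-D/def2-TZVP and 20.3 kcal/mol at ωB97M-V/def2-TZVP. Going from B3LYP-D3(BJ)/def2-SVP to M06-2X/def2-TZVP//B3LYP-D3(BJ)/def2-SVP, in electronic energy in the gas phase, raises the barrier, counted from the reactant at its lowest located minimum, by 13.0 kcal/mol. In the same spirit, going from B3LYP-D3(BJ)/def2-SVP to ωB97X-D/def2-TZVP//B3LYP-D3(BJ)/def2-SVP, in electronic energy in the gas phase, raises the barrier, counted from the reactant at its lowest located minimum, by 9.7 kcal/mol.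

Last comes the medium around the molecule: going from the gas phase to a conductor-like polarizable continuum model of acetonitrile at B3LYP-D3(BJ)/def2-SVP, in electronic energy, raises the barrier, counted from the reactant at its lowest located minimum, by 4.6 kcal/mol, and going from the gas phase to the SMD (solvation model based on density) continuum model of acetonitrile at B3LYP-D3(BJ)/def2-SVP, in electronic energy, raises the barrier, counted from the reactant at its lowest located minimum, by 3.6 kcal/mol. Two further continuum models finish the board: going from the gas phase to a conductor-like polarizable continuum model of toluene at B3LYP-D3(BJ)/def2-SVP, in electronic energy, raises the barrier, counted from the reactant at its lowest located minimum, by 2.5 kcal/mol, and going from the gas phase to the SMD (solvation model based on density) continuum model of toluene at B3LYP-D3(BJ)/def2-SVP, in electronic energy, raises the barrier, counted from the reactant at its lowest located minimum, by 1.8 kcal/mol.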